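`CC[CH:2]=[N+:7]=[N-:4].C[C:9]([N+](=O)[O-])=[CH2:8]`

Let us start with the bonds. C2-C8 forms and N4-C9 forms, and these are the two new bonds of the step. We write the whole reaction up as `CC[CH:2]=[N+:7]=[N-:4].C[C:9]([N+](=O)[O-])=[CH2:8]>>CC[C@@H:2]1[N:7]=[N:4][C@:9](C)([N+](=O)[O-])[CH2:8]1`.

The diazo compound `CC[CH:2]=[N+:7]=[N-:4]` carries an ethyl group on C2, then N7 in the middle with the formal positive charge, then the terminal N4 with the formal negative charge. The nitroalkene `C[C:9]([N+](=O)[O-])=[CH2:8]` has a methylene end, C8, and a carbon C9 that bears both the methyl group and the nitro group. C2 goes to the methylene end, N4 goes to the substituted carbon. In the drawing C2-N7 drops to a single bond, and C8-C9 drops to a single bond as well. The product `CC[C@H:2]1[CH2:8][C@@:9](C)([N+](=O)[O-])[N:4]=[N:7]1` is a ring of five members as drawn, with two stereocentres, at C2 and at C9.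

At the saddle point the reacting atoms C2, N7, N4, C9 and C8 form a ring of five atoms. The geometries we have, the saddle point and the minima on both sides, were optimised at B3LYP-D3(BJ)/def2-SVP; each of the other levels is a single point on those geometries.

What do we want to know? How high is the barrier at the geometry's own level? What does each of the other levels make of it? And what does each say of the reaction energy?

Before any energy goes on the board, our convention: unless something else is named, an energy here is an electronic energy at B3LYP-D3(BJ)/def2-SVP in the gas phase, and a barrier is counted from the separated molecules.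

For the climb to the saddle point, the barrier in electronic energy above the separated molecules in the gas phase, always with the saddle point and the minima on both sides as optimised at B3LYP-D3(BJ)/def2-SVP, comes to 1.4 kcal/mol at B3LYP-D3(BJ)/def2-SVP, 0.7 kcal/mol at PBE0-D3(BJ)/def2-SVP and 2.8 kcal/mol at PBE0-D3(BJ)/def2-TZVP.

Now the reaction energies, in the same order of levels. At the geometry's own level we find a -35.8 kcal/mol reaction energy in electronic energy between the separate, relaxed molecules of the two sides at B3LYP-D3(BJ)/def2-SVP in the gas phase. Next to it we write a -43.7 kcal/mol reaction energy in electronic energy between the separate, relaxed molecules of the two sides at PBE0-D3(BJ)/def2-SVP//B3LYP-D3(BJ)/def2-SVP in the gas phase. The third entry is a -40.4 kcal/mol reaction energy in electronic energy between the separate, relaxed molecules of the two sides at PBE0-D3(BJ)/def2-TZVP//B3LYP-D3(BJ)/def2-SVP in the gas phase.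

That leaves the shifts of the barrier against the geometry's own level. For the second entry on our board, going from B3LYP-D3(BJ)/def2-SVP to PBE0-D3(BJ)/def2-SVP//B3LYP-D3(BJ)/def2-SVP, in electronic energy in the gas phase, moves the barrier, counted from the separated molecules, by 0.7 kcal/mol, which counts as about the same. For the third, going from B3LYP-D3(BJ)/def2-SVP to PBE0-D3(BJ)/def2-TZVP//B3LYP-D3(BJ)/def2-SVP, in electronic energy in the gas phase, raises the barrier, counted from the separated molecules, by 1.3 kcal/mol.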